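Let us put on the board what the forecaster has in front of it, the drawn step: `O(C([C@H]1C[C@@H]([C@:2]([O-:7])([NH+:10]2CCCC2)OC)Nc2c1c(cc(Cl)c2)Cl)=O)Cc1ccccc1.c1ccc[c:9]([nH:6]1)=[O:3]>>Clc1cc(c2[C@H](C[C@H](Nc2c1)[C@@:2](OC)([N:10]1CCCC1)[OH:7])C(=O)OCc1ccccc1)Cl.[n:6]1[c:9](cccc1)[OH:3]`. It also has the list of bonds that change, and it lacks every number of the calculation.

We read the drawing together. In the substrate C2 carries a methoxy group, the oxygen O7 with its formal negative charge, and the ring nitrogen N10 with its formal positive charge and H10. In the pyridone N6 carries H6, and O3 stands on C9. In the products the former H6 stands on O7 and the former H10 stands on O3. Two bonds form, O7-H6 and H10-O3, and two break, N10-H10 and N6-H6. What happens here is a proton relay via 2-pyridone that turns a zwitterionic tetrahedral adduct into the neutral form.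

Now we follow the forecaster's thinking. The forecaster reasoned that the separated charges on O7 and N10 should be poorly stabilised in the gas phase. It reasoned that removing that separation should release a great deal of energy. The forecaster pictured short contacts from O7 to H6 and from N10 to O3 in the reactants, and it reasoned that little reorganisation should be needed. It expected the loss of zero-point energy in the stretching modes to lower the barrier further. The forecaster judged the alkoxide oxygen to be a far stronger base than the pyridone oxygen. It reasoned that H6 should move to O7 early, and that O3 should then be basic enough to pull H10 from N10. The forecaster expected the highest point to be tied to the motion of H10. H10 should stay somewhat closer to N10 than to O3, with N10-H10 moderately stretched and H10-O3 long. The forecaster concluded with three guesses: the free-energy barrier, N10-H10 and H10-O3 in the transition state.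

We turn to the calculation. The measure is gas-phase free energy (Grimme's treatment of low modes, 1 atm and 298 K), from the starting minimum; in that minimum the molecules form a single complex. The neural network potential OrbMol v2 gave both energies and geometries.

The balance of the step is a reaction energy of -1.6 kcal/mol, between the path's two minima, where the products lie together as one complex. At this level, and between these minima, the step releases less energy than the forecaster expected. The climb comes out as a barrier of 1.1 kcal/mol. The blind forecast of 3.0 kcal/mol for the barrier was 1.9 kcal/mol too high. The barrier starts from one conformer and arrangement of the partners, and a lower one is not ruled out.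

Next we look at the transition state itself. The Wiberg bond orders come from GFN2-xTB. Take H6 between N6 and O7. The reactant has N6-H6 of length 1.05 Å at the reactant end. The transition state shows an N6-H6 distance of 1.34 Å at the saddle point and an O7-H6 distance of 1.17 Å at the transition state. In the same picture we read a bond order of 0.38 for N6-H6 and a bond order of 0.49 for O7-H6. The product has O7-H6 measuring 0.99 Å in the path's last minimum.

Around C2, the saddle point has a bond order of 1.12 for C2-O7 in the transition state and a bond order of 0.80 for C2-N10. In the pyridone ring, the same picture gives a bond order of 1.38 for O3-C9.

Now H10 between N10 and O3. The saddle point has a bond order of 0.69 for N10-H10 and a bond order of 0.20 for H10-O3. On the nitrogen side, the reactant has N10-H10 at 1.04 Å at the start of the path. At the saddle point we find N10-H10 measuring 1.10 Å at the saddle. The forecast of 1.18 Å for N10-H10 was 0.08 Å too long.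

On the oxygen side, the product has an H10-O3 separation of 1.00 Å in the path's last minimum. The saddle point has H10-O3 of length 1.47 Å at the saddle. The forecast of 1.38 Å for H10-O3 proved 0.09 Å too short. The potential aims to copy ωB97M-V in def2-TZVPD. The energy of the saddle point was lowered by three tenths of a kcal/mol, a correction fitted to DFT on like steps.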